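Bonds to make and break, read off `COC[C:6](=[O:2])[C@H:4](C)[Si:7](C)(C)C>>COC/[C:6]([O:2][Si:7](C)(C)C)=[CH:4]/C`: Si7-O2 is the one to make, Si7-C4 the one to break. As drawn, from left to right, this step is a 1,3-shift of a silyl group from carbon to oxygen.

The left side, `COC[C:6](=[O:2])[C@H:4](C)[Si:7](C)(C)C`, is a ketone. C6 carries the double bond to O2, and its two carbon neighbours are C4 and the methylene carbon of a methoxymethyl group. C4 is a stereocentre as drawn, with four different partners: a hydrogen, a methyl group, C6 and Si7. Si7 is the silicon of a trimethylsilyl group. The right side, `C/[CH:4]=[C:6](/COC)[O:2][Si:7](C)(C)C`, is a silyl enol ether. O2 has two single bonds here, one to C6 and one to Si7, and C4 has no bond to silicon. C6-O2 drops to a single bond, and C4-C6 rises to a double bond. C4 is an alkene carbon on this side, bearing a hydrogen and the methyl group, and it is no longer a stereocentre. The new double bond is drawn with a defined geometry: the methyl group on C4 and the methoxymethyl group on C6 stand trans across it.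

Both levels are run on one set of geometries, from B3LYP-D3(BJ)/def2-SVP; by reaction energy is meant the difference between the reactant and the product, each at its lowest located minimum; all energies are electronic energies in the gas phase. For this step the calculation gives a reaction energy of -11.2 kcal/mol at B3LYP-D3(BJ)/def2-SVP and of -12.6 kcal/mol at ωB97M-V/def2-TZVP, a shift of -1.4 kcal/mol. Over 203 counted steps of this class, the same change of level shifts the reaction energy by -1.8 kcal/mol in the median, by -2.6 kcal/mol to -0.4 kcal/mol in eight of ten; this step, one of those counted, lies inside that span. For a further step in this class, the reaction energy at ωB97M-V/def2-TZVP is estimated as the one at B3LYP-D3(BJ)/def2-SVP less 1.8 kcal/mol, give or take 1.4 kcal/mol (how far that span reaches from its median); it is the shift's spread that the margin measures: how near either level comes to the true value is another matter. On this step: -11.2 kcal/mol less 1.8 kcal/mol gives -13.0 kcal/mol, where ωB97M-V/def2-TZVP gives -12.6 kcal/mol, a gap of 0.4 kcal/mol, inside the margin.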